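Look at the drawing first: `Cl/[CH:5]=[CH:4]/[CH:1]=[CH2:3].Clc1ccccc1[CH:2]=[O:7]>>Clc1ccccc1[C@H:2]1[CH2:3][CH:1]=[CH:4][C@H:5](Cl)[O:7]1`. The diene `[CH2:3]=[CH:1]/[CH:4]=[CH:5]/Cl` has a bare methylene end at C3 and a chlorine on its other end, C5. The aldehyde `[O:7]=[CH:2]c1ccccc1Cl` has its carbonyl carbon at C2 and its oxygen at O7, and the aryl ring hangs directly on C2. C3-C2 forms and C5-O7 forms, so a ring of six atoms closes. C2-O7 drops to a single bond, C1-C4 rises to a double bond, and C3-C1 and C4-C5 each drop to a single bond.

The one thing changed is the group on C2: 2-chlorophenyl in this drawing, 2-methoxyphenyl in `Cl/[CH:5]=[CH:4]/[CH:1]=[CH2:3].COc1ccccc1[CH:2]=[O:7]>>COc1ccccc1[C@@H:2]1[CH2:3][CH:1]=[CH:4][C@@H:5](Cl)[O:7]1`, with the aldehyde `COc1ccccc1[CH:2]=[O:7]` as partner. The aryl ring sits on an atom that gains a bond, and the chlorine or the methoxy group itself stands on the ring carbon next to the one bonded to C2.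

The forecaster expected the barrier to fall as the carbonyl became poorer in electrons. It reasoned that an ortho chlorine would draw density from the ring and leave the carbonyl electrophilic. The forecaster thought that an ortho methoxy group would push density into the ring and feed the carbon bearing the aldehyde. That should make C3-C2 harder to establish. The forecaster concluded that the 2-chlorophenyl member would have the lower barrier, and it judged the size of the gap as well.

Unless something else is named, barriers are counted from the separated molecules and given in electronic energy, in the gas phase, at ωB97M-V/def2-TZVP//B3LYP-D3(BJ)/def2-SVP. The blind forecast that the 2-chlorophenyl member would have the lower barrier holds: the barrier in electronic energy above the separated molecules at ωB97M-V/def2-TZVP//B3LYP-D3(BJ)/def2-SVP in the gas phase for the 2-chlorophenyl member, 24.3 kcal/mol, is lower than that for the 2-methoxyphenyl member, 25.5 kcal/mol. As for the margin, the barrier in electronic energy above the separated molecules at ωB97M-V/def2-TZVP//B3LYP-D3(BJ)/def2-SVP in the gas phase of the 2-methoxyphenyl member lies 1.2 kcal/mol above that of the 2-chlorophenyl member. The blind forecast of 2.0 kcal/mol for the gap by which the 2-chlorophenyl member would lie below the other, both barriers taken in electronic energy above the separated molecules at ωB97M-V/def2-TZVP//B3LYP-D3(BJ)/def2-SVP in the gas phase, came out 0.8 kcal/mol too large, which counts as a hit.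

Now the transition states, one member beside the other. In each member the reacting atoms form a ring of six atoms, and the shape is exo. The aryl group stands on C2, and the bond that carbon is gaining is C3-C2. The other bond to ask about is C5-O7, which ties the old carbonyl oxygen to the chlorine-bearing carbon. Bond orders are Wiberg bond orders in the IAO basis and charges are IAO charges, at B3LYP-D3(BJ)/def2-SVP. The two members are about the same in the share of its change in bond order that C3-C2 has made, the share of its change in bond order that C5-O7 has made, the charge on C3, the charge on C5, the charge on C2 and the charge on O7, all at the transition state. The transition state is central in both members.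

The products are `Clc1ccccc1[C@H]1CC=C[C@H](Cl)O1` and `COc1ccccc1[C@@H]1CC=C[C@@H](Cl)O1`. Where the step ends, the reaction energy in electronic energy between the separate, relaxed molecules of the two sides at ωB97M-V/def2-TZVP//B3LYP-D3(BJ)/def2-SVP in the gas phase for the 2-chlorophenyl member, -31.2 kcal/mol, is lower than that for the 2-methoxyphenyl member, -30.1 kcal/mol. For the barriers at the geometry's own level, the barrier in electronic energy above the separated molecules at B3LYP-D3(BJ)/def2-SVP in the gas phase for the 2-chlorophenyl member, 19.4 kcal/mol, is lower than that for the 2-methoxyphenyl member, 21.0 kcal/mol.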